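The bonds to make and break can be read off the reaction as drawn: `C/[C:4](=[CH:7]/[C:9](C(F)(F)F)=[O:6])[O:1][C:3](=O)C1CC1>>C[C:4](/[CH:7]=[C:9](/C(F)(F)F)[O:6][C:3](=O)C1CC1)=[O:1]`. O6-C3 forms and O1-C3 breaks, so C3, the carbonyl carbon bearing the three-membered ring, passes from O1 to O6. C9-C7 rises to a double bond and C4-O1 rises to a double bond. O6-C9 drops to a single bond and C7-C4 drops to a single bond.

As drawn, from left to right, this step is a 1,5-shift of an acyl group between the two oxygens of an enol ester of a 1,3-dicarbonyl compound.

How high is the barrier of this step? The level is ωB97M-V/def2-TZVP//B3LYP-D3(BJ)/def2-SVP in the gas phase and the energies are given in electronic energy, unless something else is named; a barrier is counted from the reactant at its lowest located minimum. For the saddle point between the two structures, the calculation arrives at a barrier in electronic energy above the reactant at its lowest located minimum at ωB97M-V/def2-TZVP//B3LYP-D3(BJ)/def2-SVP in the gas phase that comes to 16.9 kcal/mol.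

What becomes of that number when the kind of energy changes? The zero-point correction brings a barrier in electronic energy with zero-point energy above the reactant at its lowest located minimum at ωB97M-V/def2-TZVP//B3LYP-D3(BJ)/def2-SVP in the gas phase that comes to 16.1 kcal/mol. The enthalpy of activation is the difference in enthalpy between the saddle point and the reactant, which adds the zero-point and thermal terms to the electronic energy. For this step the enthalpy comes out as a barrier in enthalpy above the reactant at its lowest located minimum at ωB97M-V/def2-TZVP//B3LYP-D3(BJ)/def2-SVP in the gas phase that comes to 15.8 kcal/mol. Seen on the geometry's own level, going from electronic energy to enthalpy at B3LYP-D3(BJ)/def2-SVP in the gas phase lowers the barrier, counted from the reactant at its lowest located minimum, by 1.1 kcal/mol.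

The free energy is next. The harmonic treatment yields a barrier in free energy (harmonic, 1 atm) above the reactant at its lowest located minimum at ωB97M-V/def2-TZVP//B3LYP-D3(BJ)/def2-SVP in the gas phase that comes to 17.2 kcal/mol. A separate treatment of the low modes yields a barrier in free energy (low modes after Grimme, 1 atm) above the reactant at its lowest located minimum at ωB97M-V/def2-TZVP//B3LYP-D3(BJ)/def2-SVP in the gas phase that comes to 16.8 kcal/mol.

And the standard state? The harmonic treatment now stands at a barrier in free energy (harmonic, 1 M) above the reactant at its lowest located minimum at ωB97M-V/def2-TZVP//B3LYP-D3(BJ)/def2-SVP in the gas phase that comes to 17.2 kcal/mol. The treatment of the low modes stands at a barrier in free energy (low modes after Grimme, 1 M) above the reactant at its lowest located minimum at ωB97M-V/def2-TZVP//B3LYP-D3(BJ)/def2-SVP in the gas phase that comes to 16.8 kcal/mol.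

What happens on the same geometries at other levels of theory? Side by side, the barrier in electronic energy above the reactant at its lowest located minimum in the gas phase, always with the saddle point and the minima on both sides as optimised at B3LYP-D3(BJ)/def2-SVP, comes to 14.8 kcal/mol at B3LYP-D3(BJ)/def2-SVP, 14.3 kcal/mol at B3LYP/6-31G(d), 14.4 kcal/mol at B3LYP-D3(BJ)/6-31G(d), 19.4 kcal/mol at M06-2X/def2-TZVP and 16.9 kcal/mol at ωB97M-V/def2-TZVP. Each can be set against the level of the geometries. For the smaller basis set without the dispersion term, going from B3LYP-D3(BJ)/def2-SVP to B3LYP/6-31G(d)//B3LYP-D3(BJ)/def2-SVP, in electronic energy in the gas phase, moves the barrier, counted from the reactant at its lowest located minimum, by 0.4 kcal/mol, which counts as about the same. With that term, going from B3LYP-D3(BJ)/def2-SVP to B3LYP-D3(BJ)/6-31G(d)//B3LYP-D3(BJ)/def2-SVP, in electronic energy in the gas phase, moves the barrier, counted from the reactant at its lowest located minimum, by 0.4 kcal/mol, which counts as about the same. For the remaining functional, going from B3LYP-D3(BJ)/def2-SVP to M06-2X/def2-TZVP//B3LYP-D3(BJ)/def2-SVP, in electronic energy in the gas phase, raises the barrier, counted from the reactant at its lowest located minimum, by 4.7 kcal/mol.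

Where does the step lead?

The path shows a reaction energy of 0.3 kcal/mol in electronic energy between the minima at the two ends of the path at B3LYP-D3(BJ)/def2-SVP in the gas phase.

The path has a reaction energy of 0.0 kcal/mol in electronic energy between the minima at the two ends of the path at ωB97M-V/def2-TZVP//B3LYP-D3(BJ)/def2-SVP in the gas phase.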